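What do the structures commit us to, with no energy yet on the table? The step as drawn is `Fc1cc(F)cc([C:1]#[N+:7][N-:2][C:4](c2ccccc2)=[O:6])c1>>Fc1cc(F)cc(-[c:1]2[o:6][c:4](-c3ccccc3)[n:2][n:7]2)c1`. C1 carries a phenyl ring with two fluorine atoms and is drawn with a triple bond to N7, which bears a formal positive charge. N7 is joined to N2, which bears a formal negative charge. N2 is bonded to C4, the carbonyl carbon, and C4 holds a plain phenyl ring and the carbonyl oxygen O6.

As drawn, from left to right, this step is a ring closure of an N-acyl nitrile imine to a 1,3,4-oxadiazole.

The product contains a ring of five atoms, and both outer aromatic rings stay attached to it as substituents. One bond forms, C1-O6. In the drawing, C1-N7 drops to a double bond, C4-O6 drops to a single bond and N2-C4 rises to a double bond.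

A sceptic stops here and asks what is still missing. How high is the barrier to this step? When somebody quotes that barrier, where does the count start, which method stands behind it, and what surrounds the molecule? One figure means little until those terms are stated. Let them be fixed now: what follows is electronic energy at ωB97M-V/def2-TZVP on geometries from B3LYP-D3(BJ)/def2-SVP in the gas phase wherever nothing else is named, with each barrier counted from the reactant at its lowest located minimum.

For this step, the calculation gives a barrier of 4.9 kcal/mol in electronic energy above the reactant at its lowest located minimum at ωB97M-V/def2-TZVP//B3LYP-D3(BJ)/def2-SVP in the gas phase.

From where else can the count start? One molecule goes in, and the path itself ends in a minimum on the reactant side, which has to be checked as a starting point of its own. That start gives a barrier of 4.9 kcal/mol in electronic energy above the minimum at the reactant end of the path at ωB97M-V/def2-TZVP//B3LYP-D3(BJ)/def2-SVP in the gas phase.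

What does a change of method do to the number? The fair test holds the structures still and changes the energy evaluation alone. Keeping the structures of the saddle point and of the minima on both sides as B3LYP-D3(BJ)/def2-SVP gave them, the barrier in electronic energy above the reactant at its lowest located minimum in the gas phase is 6.3 kcal/mol at B3LYP-D3(BJ)/def2-SVP, 4.4 kcal/mol at B3LYP-D3(BJ)/6-31G(d), 6.7 kcal/mol at ωB97X-D/def2-TZVP and 4.9 kcal/mol at ωB97M-V/def2-TZVP.

How large is each move, counted from the method that produced the geometries? In electronic energy in the gas phase, the change from B3LYP-D3(BJ)/def2-SVP to B3LYP-D3(BJ)/6-31G(d)//B3LYP-D3(BJ)/def2-SVP lowers the barrier, counted from the reactant at its lowest located minimum, by 1.9 kcal/mol. For the other functional with the triple-zeta basis, in electronic energy in the gas phase, the change from B3LYP-D3(BJ)/def2-SVP to ωB97X-D/def2-TZVP//B3LYP-D3(BJ)/def2-SVP moves the barrier, counted from the reactant at its lowest located minimum, by 0.4 kcal/mol, which counts as about the same.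

One assumption remains to be tested: that the molecule stands alone. What happens once a continuum surrounds it? Two solvents were tried, each with two models. For the first solvent, going from the gas phase to a conductor-like polarizable continuum model of toluene at B3LYP-D3(BJ)/def2-SVP, in electronic energy, moves the barrier, counted from the reactant at its lowest located minimum, by 0.9 kcal/mol, which counts as about the same. With its second model, going from the gas phase to the SMD (solvation model based on density) continuum model of toluene at B3LYP-D3(BJ)/def2-SVP, in electronic energy, raises the barrier, counted from the reactant at its lowest located minimum, by 1.5 kcal/mol. The other solvent gets the same two treatments. Here, going from the gas phase to a conductor-like polarizable continuum model of acetonitrile at B3LYP-D3(BJ)/def2-SVP, in electronic energy, raises the barrier, counted from the reactant at its lowest located minimum, by 1.7 kcal/mol. With its second model, going from the gas phase to the SMD (solvation model based on density) continuum model of acetonitrile at B3LYP-D3(BJ)/def2-SVP, in electronic energy, raises the barrier, counted from the reactant at its lowest located minimum, by 1.9 kcal/mol.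

Where does the step lead, once the ring is closed? The last thing to establish is the energy between the two ends of the path.

The step has a -42.4 kcal/mol reaction energy in electronic energy between the minima at the two ends of the path at ωB97M-V/def2-TZVP//B3LYP-D3(BJ)/def2-SVP in the gas phase.

The step has a -33.3 kcal/mol reaction energy in electronic energy between the minima at the two ends of the path at B3LYP-D3(BJ)/def2-SVP in the gas phase.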